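Start with the groups that sit on the reacting atoms, and here is the reaction as drawn: `C=C/[CH:6]=[C:1](c1cccc([N+](=O)[O-])c1)\[CH:7]=[CH:4]/[CH3:8]>>C=C[CH2:6]/[C:1](c1cccc([N+](=O)[O-])c1)=[CH:7]\[CH:4]=[CH2:8]`. As drawn, from left to right, this step is a [1,5]-sigmatropic hydrogen shift.

What do you see on the left? The reactant is an open-chain triene carrying one aryl group. Read along the chain from its methyl end. C8 is that methyl carbon, and H8 is one of its three hydrogens. C8 is joined to C4, C4 is double-bonded to C7, C7 is joined to C1, and C1 is double-bonded to C6. So five carbons, C8, C4, C7, C1 and C6, link the place where the hydrogen starts to the place where it ends up.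

Which groups sit on them? C1, an inner carbon of that path, bears a phenyl ring, and that ring has a nitro group meta to C1. C6, at the other end, bears a vinyl group, which holds the third double bond of the triene and stands outside the five carbons. C4, C7 and C6 each carry one hydrogen.

What happens to the bonds? The H8-C8 bond breaks and the H8-C6 bond forms. C8-C4 rises to a double bond, and so does C7-C1. C4-C7 drops to a single bond, and so does C1-C6.

And what is new in the product? A conjugated diene now runs from C1 through C7 and C4 to C8, which ends it as a terminal methylene. C6 has become a methylene carbon bearing the former H8, and it stands between that diene and the vinyl group.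

On geometries from B3LYP-D3(BJ)/def2-SVP throughout: electronic energies in the gas phase, with barriers from the reactant at its lowest located minimum. This step's barrier reads 37.8 kcal/mol at B3LYP-D3(BJ)/def2-SVP and 39.1 kcal/mol at B3LYP-D3(BJ)/def2-TZVP, a move by +1.3 kcal/mol. In its class, 502 steps computed alike, the same change comes to +1.4 kcal/mol in the median and to between +0.7 kcal/mol and +1.9 kcal/mol in eight of ten: this step lies inside that span. The barrier at B3LYP-D3(BJ)/def2-SVP with the class's median added came within 0.7 kcal/mol of the barrier at B3LYP-D3(BJ)/def2-TZVP in eight of ten or more of these steps: allow for as much on a next step of the class. On this step itself 37.8 kcal/mol with the median added gives 39.2 kcal/mol, 0.1 kcal/mol from the 39.1 kcal/mol at B3LYP-D3(BJ)/def2-TZVP: within that allowance.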